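Picture yourself in the forecaster's seat. What could the forecaster see? The two drawn structures, `[CH2:9]=[CH:4]/[CH:6]=[CH:1]\[C@H:3](C)C1CCCC1` and `C/C=C\C=C(/C)C1CCCC1`, the list of bonds that change, and the question that was asked. What was hidden? Every number of the calculation.

Read the structures with me. C3 carries a methyl group, a cyclopentyl ring and the hydrogen H3. From C3 the chain runs through C1, C6 and C4 to the methylene end C9. H3-C3 breaks and H3-C9 forms. On the drawing C3-C1 rises to a double bond and C1-C6 drops to a single bond. Likewise C6-C4 rises to a double bond and C4-C9 drops to a single bond. With its new hydrogen, C9 ends as a methyl group.

How did the forecaster get from there to its guesses? The forecaster pictured a cyclic transition state in which the hydrogen would sit roughly midway between the two carbon ends. It reasoned that the two alkyl groups on the donor carbon should weaken the bond to hydrogen. The forecaster judged that the product diene would be the more substituted and more stable one, so that the step should release energy. From this it expected the breaking bond to be somewhat shorter than the forming bond at the saddle point, and it thought that the pericyclic character should keep the two lengths close. The forecaster concluded that the transition state should be called central. For the barrier, the forecaster thought that shifts of this class would be intrinsically costly, since the two ends of the diene would have to be brought near each other. It expected the alkyl groups and the release of energy to trim that cost.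

Now to the computed geometry, and you can start with the bond being made. The optimised saddle point has an H3-C9 distance of 1.43 Å at the transition state. On that length, the forecast of 1.47 Å for H3-C9 was 0.04 Å too long, which counts as a hit. And the bond being given up? Here the calculation finds an H3-C3 distance of 1.44 Å. The forecast of 1.40 Å for H3-C3 was 0.04 Å too short, which counts as a hit.

How far has each bond come at that point? A word on the measures before you read them: the charges are IAO charges and the bond orders are of Wiberg's kind, in the IAO basis, at B3LYP-D3(BJ)/def2-SVP. By these measures H3-C9 stands at 49% of its change in bond order at the transition state, and H3-C3 stands at 52% of its change in bond order. The carbon chain shows C3-C1 with a bond order of 1.31 and C1-C6 with a bond order of 1.48. Beside them stand C6-C4 with a bond order of 1.44 and C4-C9 with a bond order of 1.39. As for where the saddle point lies along the way, the blind forecast that the transition state would be central holds: the saddle point is central.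

What remains is the height of the climb. You need the convention once: unless something else is named, an energy here is an electronic energy at M06-2X/def2-TZVP on geometries from B3LYP-D3(BJ)/def2-SVP in the gas phase, and a barrier is counted from the reactant at its lowest located minimum. How does the result depend on the method? On the geometries optimised at B3LYP-D3(BJ)/def2-SVP, the saddle point's and those of the minima on both sides, the barrier in electronic energy above the reactant at its lowest located minimum in the gas phase comes to 36.6 kcal/mol at B3LYP-D3(BJ)/def2-SVP, 35.6 kcal/mol at PBE0-D3(BJ)/def2-TZVP, 38.5 kcal/mol at ωB97X-D/def2-SVP, 40.1 kcal/mol at ωB97X-D/def2-TZVP and 39.9 kcal/mol at M06-2X/def2-TZVP. Against the final value in that series, the blind forecast of 33.0 kcal/mol for the barrier in electronic energy above the reactant at its lowest located minimum at M06-2X/def2-TZVP//B3LYP-D3(BJ)/def2-SVP in the gas phase was 6.9 kcal/mol too low.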